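Which bonds have to be made and broken in `COC[NH2+:3][BH3-:5].C/[N:9]=[CH:6]/CCC#N>>COC[NH:3][BH2:5].C[NH:9][CH2:6]CCC#N`?

The step drawn here, read from left to right, is a transfer of two hydrogens from an amine borane to an imine.

H3-N3 and B5-H5 break, H3-N9 and H5-C6 form, and C6-N9 drops to a single bond. The amine borane is `[BH3-:5][NH2+:3]COC`. Its N3 carries a formal plus charge and is bonded to B5, to two hydrogens, one of them H3, and to the methylene carbon of a methoxymethyl group. Its B5 carries a formal minus charge and holds H5 and two other hydrogens. The imine is `C/[N:9]=[CH:6]/CCC#N`. Its N9 bears a methyl group and is double-bonded to C6, and C6 bears one hydrogen and a chain of two methylene groups that ends in a cyano group. The products are `[BH2:5][NH:3]COC`, with one hydrogen on N3, two on B5 and no formal charge on either atom, and the amine `C[NH:9][CH2:6]CCC#N`, in which N9 bears the former H3 and C6 is a methylene carbon that holds the former H5.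

A solvent model enters by single points alone, on the geometries optimised in the gas phase; a barrier is counted from the separated molecules; the barriers told here are electronic energies, all at B3LYP-D3(BJ)/def2-SVP. In the gas phase this step's barrier is 3.1 kcal/mol; in a conductor-like polarizable continuum model of toluene it is 9.2 kcal/mol; the shift with the change of medium is +6.1 kcal/mol. Across the 122 steps counted in this class, the median of the shifts is +5.2 kcal/mol, and +3.7 kcal/mol to +6.1 kcal/mol is the span of eight in ten; this step belongs to those counted and lies at the upper edge of that span. As for a further step of this class, the barrier in the gas phase plus 5.2 kcal/mol serves as the estimate of the one in the conductor-like model of toluene; the margin on that is 1.5 kcal/mol, the farthest that the span runs from its median; the margin takes up the spread of the shift: how near a continuum model comes to a real solvent is another matter. For the step at hand, 3.1 kcal/mol plus 5.2 kcal/mol gives 8.3 kcal/mol, and the calculation in the conductor-like model of toluene has 9.2 kcal/mol, a distance of 0.9 kcal/mol, inside the margin; without the 5.2 kcal/mol of the rule the gap is 6.1 kcal/mol. On the same geometries the more reliable ωB97M-V/def2-TZVP gives this step a gas-phase barrier of 12.9 kcal/mol.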